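Start with the groups around the reacting atoms of this step, as drawn: `C=[CH:8][N:3](N)[CH:7]=[C:9](N)N>>C=[CH:8][C:9](N)(N)/[CH:7]=[N:3]/N`. What is called its class here: steps of two public data sets, computed anew, whose bonds form, break and change in order between the same elements and in the same pattern as this one's.

Reading the left side: N3 carries three groups, namely an amino group, a vinyl group attached through C8, and C7. There is no hydrogen on N3. C7 has one hydrogen and is double-bonded to C9, and C9 carries two amino groups and no hydrogen. C8 is the inner carbon of the vinyl group, with one hydrogen of its own, and the methylene end hangs off it. The reactant is open-chain and neutral, a substituted hydrazine with N3 bonded to a second nitrogen.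

Now the changes. The chain N3, C7, C9 has the vinyl group on one end in the reactant and on the other end in the product, so the vinyl group migrates across three atoms. C9-C8 forms. N3-C8 breaks. N3-C7 rises to a double bond, and C9-C7 drops to a single bond. C7 is the middle atom of that chain: it keeps its hydrogen and stays bonded to both N3 and C9. Every hydrogen stays on the atom that carries it in the reactant, and the amino groups stay where they are. At the saddle point, N3, C7, C9 and C8 form a ring of four atoms.

The product is a hydrazone. Its new features are a carbon with four groups at C9, which holds two amino groups, the vinyl group and C7, and a new double bond between C7 and N3. N3 is left bearing C7 and its amino group.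

Barriers from the minimum at the reactant end of the path, in electronic energy, in the gas phase, on geometries optimised at B3LYP-D3(BJ)/def2-SVP. 68.9 kcal/mol at M06-2X/def2-TZVP, 66.8 kcal/mol at ωB97M-V/def2-TZVP: this step's barrier moves by -2.1 kcal/mol between the two. Over 196 steps of the class, computed alike, that change has a median of -1.6 kcal/mol; its middle eight tenths run from -2.2 kcal/mol to 0.0 kcal/mol: this step lies inside that span. In eight of ten or more of these steps the class's median, added to the barrier at M06-2X/def2-TZVP, gave the barrier at ωB97M-V/def2-TZVP to within 1.6 kcal/mol: on a next step of the class computed alike allow for that much. This step's own sum, 67.3 kcal/mol, misses its barrier at ωB97M-V/def2-TZVP by 0.5 kcal/mol: within the allowance; without the median added the miss is 2.1 kcal/mol; this step is one of the 196 steps counted.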